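`C[C:8](=[CH2:2])[C:4](F)=[CH2:9].[CH2:5]=[O:1]>>C[C:8]1=[C:4](F)[CH2:9][CH2:5][O:1][CH2:2]1`

`CO[C:4]([C:8](C)=[CH2:2])=[CH2:9].[CH2:5]=[O:1]>>CO[C:4]1=[C:8](C)[CH2:2][O:1][CH2:5][CH2:9]1`

Each of the two reactions drawn here, read from left to right, is a hetero-Diels-Alder reaction of a diene with a heterodienophile.

Formaldehyde is the partner in both the fluoro member and the methoxy member, and the other molecule in both is a diene whose four carbons run C2, C8, C4, C9, with a methyl group on C8. The same two bonds form in each: C9-C5 joins one end of the diene to the carbon of formaldehyde, and C2-O1 joins the other end to its oxygen. C5-O1 drops to a single bond, C8-C2 drops to a single bond, C9-C4 drops to a single bond, and C4-C8 rises to a double bond. The one group that is changed stands on C4: a fluorine atom in the fluoro member, a methoxy group in the methoxy member. C4 forms neither new bond; it is directly bonded to C9, which does. Each product is a six-membered ring with one oxygen atom and one carbon-carbon double bond, and the two carbons of that double bond carry the methyl group and the changed group.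

Both levels are asked on one set of geometries, optimised at B3LYP-D3(BJ)/def2-SVP; both members' barriers are counted from the separated molecules; two barriers that lie 1.0 kcal/mol or less apart count as too close to call; the numbers compared are electronic energies in the gas phase.

For the fluoro member the barrier at M06-2X/def2-TZVP is 22.4 kcal/mol, for the methoxy member it is 21.6 kcal/mol, a gap of 0.8 kcal/mol: too close to call.

At ωB97M-V/def2-TZVP the calculation gives 22.2 kcal/mol for the fluoro member and 21.1 kcal/mol for the methoxy member; between the two lies a gap of 1.1 kcal/mol, the methoxy member being the lower.

Between M06-2X/def2-TZVP and ωB97M-V/def2-TZVP the two barriers move by -0.2 kcal/mol (the fluoro member) and -0.5 kcal/mol (the methoxy member): the gap (the methoxy member's barrier less the fluoro member's) goes from -0.8 kcal/mol to -1.1 kcal/mol and so moves by 0.3 kcal/mol.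

Taking the counted pairs of the class together, 527 pairs of 530 reactions, the same change of level moves a barrier by 0.5 kcal/mol in the median and a pair's gap by 0.2 kcal/mol, sizes without sign; eight of ten gaps move by 0.4 kcal/mol or less; 379 of the pairs have a gap that is called at M06-2X/def2-TZVP: at ωB97M-V/def2-TZVP the order is kept in 361 of these, turned round in none and too close to call in 18; the count holds this pair too.

When a further pair of the class is taken up, the gap at M06-2X/def2-TZVP stands for the gap at ωB97M-V/def2-TZVP, give or take 0.4 kcal/mol in eight cases of ten; a single barrier is another matter: its median move, 0.5 kcal/mol, is at least twice the gap's, 0.2 kcal/mol; how true either level is lies outside these numbers.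

This pair's gap moves by 0.3 kcal/mol, within the 0.4 kcal/mol that eight of ten keep; the order of the two is too close to call at M06-2X/def2-TZVP and called at ωB97M-V/def2-TZVP, with the methoxy member the lower.

How often such an estimate holds was counted on some computed cases of the class; for further cases it may hold less often.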